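Question: in the two reactions `CC[c:9]1o[cH:4][cH:1][cH:5]1.N#Cc1cccc([CH:6]=[O:8])c1>>CC[C@@:9]12O[C@@H:4]([CH:1]=[CH:5]1)[C@@H:6](c1cccc(C#N)c1)[O:8]2` and `Br[c:9]1o[cH:4][cH:1][cH:5]1.N#Cc1cccc([CH:6]=[O:8])c1>>N#Cc1cccc([C@@H:6]2[C@H:4]3O[C@:9](Br)([CH:5]=[CH:1]3)[O:8]2)c1`, what does the exchange of the ethyl group on C9 for a bromo group do to the barrier and to the transition state?

Both furans carry the varied group on C9, one of the two ring carbons bonded to the ring oxygen; the other such carbon, C4, carries a hydrogen. The aldehyde brings C6 and O8, and its cyano group stands on the benzene ring, away from the reacting atoms, in both members. Two bonds form, C4-C6 and C9-O8, so the varied group stands on an atom that gains a bond. C1-C5 rises to a double bond, while C4-C1, C5-C9 and C6-O8 each drop to a single bond. At the transition state the reacting atoms form a ring of six atoms, endo in both members.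

How high is the barrier in each member, which of the two new bonds has come further in each, and what charge sits on C9? Unless the sentence names something else, read every energy as electronic energy at ωB97M-V/def2-TZVP on geometries from B3LYP-D3(BJ)/def2-SVP in the gas phase and every barrier as measured from the separated molecules. In the calculation, from the ethyl member to the bromo member the barrier in electronic energy above the separated molecules at ωB97M-V/def2-TZVP//B3LYP-D3(BJ)/def2-SVP in the gas phase goes up by 3.4 kcal/mol, from 19.9 kcal/mol to 23.3 kcal/mol.

By bond order is meant the Wiberg bond order in the IAO basis, by charge the IAO charge, at B3LYP-D3(BJ)/def2-SVP. The bond on the varied carbon is C9-O8, and the other new bond is C4-C6. Which of them has come further? At the transition state of the ethyl member, C4-C6 is further along than C9-O8, and C4-C6 is further along than C9-O8 at the transition state of the bromo member. Set side by side, the two members are about the same in the share of its change in bond order that C4-C6 has made, the share of its change in bond order that C9-O8 has made, the charge on C4, the charge on C6 and the charge on O8, all at the transition state. As for the place of the saddle point on the path, the transition state is central in both members.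

What charge stands on the carbon that holds the group? The charge on C9 at the transition state of the bromo member, 0.23 e, is more negative than that at the transition state of the ethyl member, 0.34 e.

And where does each step end? The reaction energy in electronic energy between the separate, relaxed molecules of the two sides at ωB97M-V/def2-TZVP//B3LYP-D3(BJ)/def2-SVP in the gas phase for the bromo member, 1.6 kcal/mol, is higher than that for the ethyl member, 0.1 kcal/mol.

What of the barriers at the geometry's own level? The barrier in electronic energy above the separated molecules at B3LYP-D3(BJ)/def2-SVP in the gas phase for the bromo member, 23.0 kcal/mol, is higher than that for the ethyl member, 19.5 kcal/mol.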